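Notes to self, so I can redo this one from the drawing alone. The drawn step is `CC(=O)OC[C:9](COC(C)=O)=[O+:1][O-:2].[NH3:8]>>CC(=O)OC[C:9](COC(C)=O)([O:1][OH:2])[NH2:8]`. C9 bears no hydrogen: it carries two identical arms, each a methylene group linked through oxygen to an acetyl group, and it is double-bonded to O1. O1 bears a formal positive charge and O2, attached to it, a formal negative charge. Partner A is `CC(=O)OC[C:9](COC(C)=O)=[O+:1][O-:2]`, which bears O1, O2 and C9, and partner B is `[NH3:8]`, which bears H8 and N8. H8 is one of the three hydrogens on N8. As drawn, from left to right, this step is an addition of an N-H bond across a carbonyl oxide.

Reading across the arrow, two bonds form, C9-N8 and O2-H8, and N8-H8 breaks. C9-O1 drops to a single bond, and the formal charges on O1 and O2 are gone. In the product, C9 holds the amino group, the oxygen chain ending in H8 and both arms, and those arms are untouched. So the open questions are these. What does the saddle point look like? Is H8 still on N8 there? Which partner gives electrons? How high is the barrier, and where does the step end?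

The optimised saddle point has a single imaginary frequency of 160i cm-1. Its geometry shows lengths of 2.21 Å for C9-N8 and 2.19 Å for O2-H8 and 1.03 Å for N8-H8 at the transition state. For reference, the path starts with N8-H8 measuring 1.03 Å at the reactant end of the path, and it ends with C9-N8 measuring 1.45 Å at the product end of the path and O2-H8 measuring 0.99 Å.

Now for the bonding, where the charges are IAO charges and the bond orders are of Wiberg's kind, in the IAO basis, at B3LYP-D3(BJ)/def2-SVP. Which of the two new bonds has come further? At the transition state, C9-N8 is further along than O2-H8. In numbers, C9-N8 has made 23% of its change in bond order at the transition state, and O2-H8 has made 0% of its change in bond order. For the bond that breaks, N8-H8 has made 2% of its change in bond order. Which bonds carry the motion across the saddle point? Of the stretching of the three forming and breaking bonds in the imaginary mode, C9-N8 makes up 59%, and of the stretching of the three forming and breaking bonds in the imaginary mode, N8-H8 makes up 0%. Where on the path does this point lie? The transition state is early.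

Next, the direction of electron flow. Partner B has given up 0.16 e of charge at the transition state, and partner A has taken up 0.16 e of charge at the transition state. On the orbital side, the gap from the HOMO of partner B to the LUMO of partner A at B3LYP-D3(BJ)/def2-SVP, 5.0 eV, is smaller than the gap from the HOMO of partner A to the LUMO of partner B at B3LYP-D3(BJ)/def2-SVP, 7.7 eV.

Now the energies: unless something else is named, an energy here is an electronic energy at ωB97M-V/def2-TZVP on geometries from B3LYP-D3(BJ)/def2-SVP in the gas phase and a barrier is counted from the separated molecules. The calculation finds a barrier that comes to -4.7 kcal/mol in electronic energy above the separated molecules at ωB97M-V/def2-TZVP//B3LYP-D3(BJ)/def2-SVP in the gas phase. Beside it stands a barrier that comes to 3.0 kcal/mol in electronic energy above the complex of the two partners at ωB97M-V/def2-TZVP//B3LYP-D3(BJ)/def2-SVP in the gas phase. The separated molecules first bind to a complex that lies 7.7 kcal/mol below them; the saddle point lies above that complex and below the separated molecules: hence the minus sign. The step closes with a reaction energy that comes to -51.9 kcal/mol in electronic energy between the separate, relaxed molecules of the two sides at ωB97M-V/def2-TZVP//B3LYP-D3(BJ)/def2-SVP in the gas phase.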